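`N#CC[N:7]=[N+:3]=[N-:8].CC(=O)O[CH:9]=[C:6](C)C>>CC(=O)O[C@@H:9]1[N:8]=[N:3][N:7](CC#N)[C:6]1(C)C`

`N#CC[N:7]=[N+:3]=[N-:8].COC(=O)[CH:9]=[C:6](C)C>>COC(=O)[C@@H:9]1[N:8]=[N:3][N:7](CC#N)[C:6]1(C)C`

The two reactions shown share their class: either one, taken from left to right as drawn, is a 1,3-dipolar cycloaddition of an azide to an alkene.

One group on C9 is all that separates the two structures: the acetoxy member carries an acetoxy group there, bound to C9 through its single-bonded oxygen, and the methoxycarbonyl member carries a methoxycarbonyl group, bound to C9 through its carbonyl carbon. In each reaction the left-hand side consists of two separate molecules. One is the azide, with a cyanomethyl group on N7, a formal positive charge on N3 and a formal negative charge on N8. The other is the alkene, with the double bond C6-C9, two methyl groups on C6, and one hydrogen and the varied group on C9. The right-hand side is one molecule, built around a five-membered ring of C9, N8, N3, N7 and C6. For both members, the same two bonds form: N7-C6 and N8-C9. C6-C9 drops to a single bond, N7-N3 drops to a single bond, and the formal charges on N3 and N8 are gone. The varied group stands directly on C9, an atom whose bonds change. On the left-hand side, C9 is an alkene carbon; on the right-hand side, it is the ring carbon between N8 and C6.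

Lower means further towards the negative; at 1.0 kcal/mol or less apart, two reaction energies are too close to call; neither the level nor the medium changes: each number is a reaction energy at B3LYP-D3(BJ)/def2-SVP in the gas phase; right-hand side less left-hand side, taken between the separate, relaxed molecules of the two sides: that is either member's reaction energy; reactants and products keep the structures optimised at B3LYP-D3(BJ)/def2-SVP, where their harmonic frequencies are computed as well; in the free energies the temperature is 298.15 K and each molecule is an ideal gas at 1 atm; a product that is one molecule has less free motion than the two reactants had, and only the free energy counts that loss of entropy.

In electronic energy the acetoxy member shows a reaction energy of -29.9 kcal/mol, the methoxycarbonyl member one of -24.5 kcal/mol; the two differ by 5.4 kcal/mol, with the acetoxy member the lower.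

The acetoxy member has a reaction energy of -11.2 kcal/mol in free energy, the methoxycarbonyl member one of -6.2 kcal/mol; the two differ by 5.0 kcal/mol, with the acetoxy member the lower.

On paper, the methoxycarbonyl member's reaction forwards and the acetoxy member's backwards add up to an exchange, whose energy is the methoxycarbonyl member's reaction energy less the acetoxy member's.

On going from electronic energy to free energy the reaction energy of the acetoxy member shifts by +18.7 kcal/mol, the one of the methoxycarbonyl member by +18.3 kcal/mol; with its sign, the difference is +5.4 kcal/mol before and +5.0 kcal/mol after the change, 0.4 kcal/mol apart.

For this class the count runs over 490 pairs, which draw on 505 reactions: this change of the kind of energy shifts a reaction energy by 17.6 kcal/mol and the difference within a pair by 0.4 kcal/mol, median sizes; in eight pairs out of ten the difference changes by at most 0.7 kcal/mol; 350 pairs can be ranked in electronic energy, and in free energy the ranking is unchanged in 320, reversed in 1 and lost, as too close, in 29; this pair was itself counted.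

For a pair of the class that was not counted, the difference in free energy can be put equal to the one in electronic energy, a rule that is off by 0.7 kcal/mol or less eight times out of ten; the lower member stays the lower in 320 of 350 pairs that can be ranked; for a single reaction energy the median shift is 17.6 kcal/mol, two times the difference's 0.4 kcal/mol or more; whether the harmonic treatment is right in itself, these counts do not say.

This pair's own difference changes by 0.4 kcal/mol between the two settings, within the rule's 0.7 kcal/mol; in electronic energy as in free energy, the lower reaction energy belongs to the acetoxy member.

How often such an estimate holds was counted on some computed cases of the class; for further cases it may hold less often.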